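`c1c[cH:7][n:9][nH]1`

Start at the reacting atoms on the drawing: C7 carries a single hydrogen, H7, and its ring neighbour N9 carries none. The step as drawn is `c1c[cH:7][n:9][nH]1>>c1[cH+][nH][nH:9][c-:7]1`. The steps classed with this one are steps that start from one molecule, taken from two public data sets and computed anew; they share one pattern of bonds with it: a hydrogen-nitrogen bond forms and a carbon-hydrogen bond breaks. The sorting looks at the changing bonds and at which of them share an atom, at nothing beyond in the molecule; the members hold up to 9 non-hydrogen atoms. The reactant is pyrazole, a five-membered ring with two nitrogens side by side, one of them bearing a hydrogen, and with a hydrogen on each of its three carbons. C7 is bonded on one side to N9 and on the other to a ring carbon. N9 is bonded on its far side to the nitrogen that bears the hydrogen, and that nitrogen is bonded to the third ring carbon. In this step the C7-H7 bond breaks and the N9-H7 bond forms. H7 passes between two atoms that are already bonded to each other. In the product both ring nitrogens bear a hydrogen, with N9 holding the former H7. C7 has lost its hydrogen and carries a formal negative charge. The ring carbon bonded to the other nitrogen carries a formal positive charge, and the molecule as drawn is neutral overall. Geometries from B3LYP-D3(BJ)/def2-SVP; on them electronic energies in the gas phase, barriers from the minimum at the reactant end of the path. This step's barrier reads 81.7 kcal/mol at M06-2X/def2-TZVP and 80.4 kcal/mol at ωB97M-V/def2-TZVP, a move by -1.3 kcal/mol. Its class, 223 steps computed alike, has a median of -1.2 kcal/mol for that change, with eight of ten from -2.5 kcal/mol to 0.0 kcal/mol: this step lies inside that span. A median move of -1.2 kcal/mol is less than the scatter around it: the allowance counts for more than the median; for a next step computed alike expect the barrier at ωB97M-V/def2-TZVP within 1.3 kcal/mol of its barrier at M06-2X/def2-TZVP plus the class's median: it held in eight of ten or more of these steps. With nothing added this step's barriers at M06-2X/def2-TZVP and at ωB97M-V/def2-TZVP lie 1.3 kcal/mol apart; the sum with the median, 80.5 kcal/mol, is 0.1 kcal/mol off, within the allowance. The 223 steps counted include this step.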